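`CCC(=O)[C:2]1=[CH:5]CCC[C@H:6]1[N:8]=[N+:3]=[N-:9]`

The bond to make is N9-C5 and the bond to break is N8-C6, in `CCC(=O)[C:2]1=[CH:5]CCC[C@H:6]1[N:8]=[N+:3]=[N-:9]>>CCC(=O)[C:2]1=[CH:6]CCC[C@@H:5]1[N:9]=[N+:3]=[N-:8]`. The step drawn here, read from left to right, is a [3,3]-sigmatropic shift of an allylic azide (Winstein rearrangement). The two sides of this step are mirror images of one molecule, which a drawing without stereo marks does not show: the step is degenerate. The reactant is a six-membered carbon ring with one double bond, C2-C5. C2 carries a propanoyl side chain, a ketone joined to the ring through its carbonyl carbon, and C5 carries one hydrogen. C6, the other ring neighbour of C2, is a saturated carbon with one hydrogen and the azide group, attached through N8. The azide is a chain of three nitrogens: N8 on carbon, N3 in the middle with a formal positive charge, and N9 at the free end with a formal negative charge. In the product, C5 bears one hydrogen and the azide group, now attached through N9, and N8 is the free end with the formal negative charge. C2-C5 drops to a single bond, and C6-C2 rises to a double bond, which leaves C6 with one hydrogen as a ring alkene carbon. Barriers from the reactant at its lowest located minimum, in electronic energy, in the gas phase, on geometries optimised at B3LYP-D3(BJ)/def2-SVP. Between B3LYP/def2-SVP and B3LYP-D3(BJ)/def2-SVP this step's barrier moves by -3.2 kcal/mol: from 27.8 kcal/mol to 24.6 kcal/mol. For that change the class's median is -2.5 kcal/mol over 141 steps computed alike; eight of ten lie between -3.1 kcal/mol and -1.7 kcal/mol; this step lies under the lower end of that span. Take what B3LYP/def2-SVP gives for the barrier of a next step computed alike, add the class's median, and the result estimates the B3LYP-D3(BJ)/def2-SVP barrier within an allowance of 0.8 kcal/mol: no fewer than eight of ten counted steps lay within the allowance. Taken as it is, this step's barrier at B3LYP/def2-SVP misses the one at B3LYP-D3(BJ)/def2-SVP by 3.2 kcal/mol; counting the median in, the sum is 25.3 kcal/mol, the distance 0.7 kcal/mol: within the allowance; the allowance is the greater distance from the median to an end of the span, so a step past the end nearer the median may still lie within it. None of the 141 steps counted is this step.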